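The case starts from a bridged lactone, shown here with its reacting atoms labelled: `CN(C)C(=O)[C:11]1=[CH:8][C@H:5]2[O:2][C:1](=O)[C@:6]1(Cl)[CH:7]=[CH:10]2>>O=[C:1]=[O:2].CN(C)C(=O)[c:11]1[c:6](Cl)[cH:7][cH:10][cH:5][cH:8]1`. The six-membered carbon ring is made up of C5, C8, C11, C6, C7 and C10, and the lactone bridge C1-O2 spans C6 and C5. C6 carries the chlorine and is bonded to the carbonyl carbon C1. Its ring neighbour C11 carries the dimethylamide group and is drawn double-bonded to C8. C5 carries a hydrogen and is bonded to the ring oxygen O2. C7 and C10 form the second drawn ring double bond.

As drawn, from left to right, this step is a retro-Diels-Alder loss of carbon dioxide from the bicyclic adduct of a 2-pyrone and an alkyne.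

Two bonds must break, C6-C1 and C5-O2. O2-C1 rises to a double bond in the carbon dioxide, and the six ring atoms end up in a benzene ring.

From these structures one would expect a strongly downhill step, since a bicyclic lactone gives way to a benzene ring and a very stable small molecule. The forecaster reasoned that the amide on C11 and the carbon-chlorine bond at C6 should weaken C6-C1 somewhat. It thought that this should lower the barrier modestly against an unsubstituted parent.

How high the barrier stands depends on how it is counted. Energies are given in electronic energy at ωB97M-V/def2-TZVP//B3LYP-D3(BJ)/def2-SVP in the gas phase, unless something else is named, and a barrier is counted from the reactant at its lowest located minimum.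

On that count, the calculation arrives at a barrier in electronic energy above the reactant at its lowest located minimum at ωB97M-V/def2-TZVP//B3LYP-D3(BJ)/def2-SVP in the gas phase that comes to 19.9 kcal/mol. The blind forecast of 25.0 kcal/mol for the barrier in electronic energy above the reactant at its lowest located minimum at ωB97M-V/def2-TZVP//B3LYP-D3(BJ)/def2-SVP in the gas phase was 5.1 kcal/mol too high.

The starting point of the count is the next question. The minimum at the reactant end of the path is a starting point of its own, and from there the same saddle point has a barrier in electronic energy above the minimum at the reactant end of the path at ωB97M-V/def2-TZVP//B3LYP-D3(BJ)/def2-SVP in the gas phase that comes to 18.5 kcal/mol.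

The level of theory is a separate matter, and here the geometries stay fixed while the energies change. The barrier in electronic energy above the reactant at its lowest located minimum in the gas phase, always with the saddle point and the minima on both sides as optimised at B3LYP-D3(BJ)/def2-SVP, comes to 14.9 kcal/mol at B3LYP-D3(BJ)/def2-SVP, 13.5 kcal/mol at B3LYP-D3(BJ)/def2-TZVP, 20.1 kcal/mol at M06-2X/def2-TZVP, 18.8 kcal/mol at ωB97X-D/def2-TZVP and 19.9 kcal/mol at ωB97M-V/def2-TZVP.

Each of these levels can also be set beside the level of the geometries. Set against B3LYP-D3(BJ)/def2-SVP, B3LYP-D3(BJ)/def2-TZVP//B3LYP-D3(BJ)/def2-SVP lowers the barrier, counted from the reactant at its lowest located minimum, by 1.4 kcal/mol, both in electronic energy in the gas phase. A second comparison takes the same form: set against B3LYP-D3(BJ)/def2-SVP, M06-2X/def2-TZVP//B3LYP-D3(BJ)/def2-SVP raises the barrier, counted from the reactant at its lowest located minimum, by 5.2 kcal/mol, both in electronic energy in the gas phase. A third stands beside it: set against B3LYP-D3(BJ)/def2-SVP, ωB97X-D/def2-TZVP//B3LYP-D3(BJ)/def2-SVP raises the barrier, counted from the reactant at its lowest located minimum, by 3.9 kcal/mol, both in electronic energy in the gas phase.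

The step leads to carbon dioxide and the chlorinated benzamide `CN(C)C(=O)c1ccccc1Cl`. The path shows a reaction energy of -54.1 kcal/mol in electronic energy between the minima at the two ends of the path at ωB97M-V/def2-TZVP//B3LYP-D3(BJ)/def2-SVP in the gas phase. The step has a reaction energy of -59.8 kcal/mol in electronic energy between the minima at the two ends of the path at B3LYP-D3(BJ)/def2-SVP in the gas phase. The calculation adds a reaction energy of -47.5 kcal/mol in electronic energy between the separate, relaxed molecules of the two sides at ωB97M-V/def2-TZVP//B3LYP-D3(BJ)/def2-SVP in the gas phase. The blind forecast of -42.0 kcal/mol for the reaction energy in electronic energy between the separate, relaxed molecules of the two sides at ωB97M-V/def2-TZVP//B3LYP-D3(BJ)/def2-SVP in the gas phase was 5.5 kcal/mol too high.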